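`CC(=O)[C:1](C)=[N+:4]=[N-:7].COC[C:3]#[N:2]`

Which bonds do you have to make here? You have to make C1-C3 and N7-N2, in this reaction: `CC(=O)[C:1](C)=[N+:4]=[N-:7].COC[C:3]#[N:2]>>COC[C:3]1=[N:2][N:7]=[N:4][C@@:1]1(C)C(C)=O`. As drawn, from left to right, this step is a 1,3-dipolar cycloaddition of a diazo compound to a cyano group. What stands on the left? The first molecule is the diazo compound: C1 carries a methyl group and an acetyl group and is double-bonded to N4, which bears the formal plus charge, while the terminal N7 bears the formal minus charge. Its partner has the cyano group, with C3 triple-bonded to N2 and a methoxymethyl group on C3. And on the right? There is one molecule, `COC[C:3]1=[N:2][N:7]=[N:4][C@@:1]1(C)C(C)=O`, with a five-membered ring of two carbons and three nitrogens, running C1, C3, N2, N7, N4 and back to C1. What has gone from the left side? C1-N4 drops to a single bond, C3-N2 is a double bond where the cyano group had a triple bond, and the formal charges on N4 and N7 are gone. Does any atom leave? None does. C1 now has four single bonds, to N4, C3, the methyl group and the acetyl group, and it is drawn as a stereocentre with one defined configuration. Reaction energies are differences between the separate, relaxed molecules of the two sides; electronic energies in the gas phase are used throughout; the two levels differ in how the energy is computed, not in the structures: the geometries are those of B3LYP-D3(BJ)/def2-SVP. The reaction energy of this step is -5.7 kcal/mol at B3LYP-D3(BJ)/def2-SVP, -9.2 kcal/mol at ωB97M-V/def2-TZVP, a shift of -3.5 kcal/mol. Within the class, over 64 counted steps, the shift has a median of -2.8 kcal/mol, eight of ten from -4.2 kcal/mol to -0.3 kcal/mol; this step, not one of those counted, lies inside that span. As to a further step of the class, the class's rule gives that step's reaction energy at ωB97M-V/def2-TZVP as the one at B3LYP-D3(BJ)/def2-SVP less 2.8 kcal/mol, give or take 2.5 kcal/mol, that span's farthest reach from its median; what the margin covers is the shift's spread among the counted steps, not the error of either level; 2.5 kcal/mol of margin on a median of 2.8 kcal/mol is more than half: what carries to a further step is the direction of the shift more than its size. This step by the rule: -5.7 kcal/mol less 2.8 kcal/mol comes to -8.5 kcal/mol; the value computed at ωB97M-V/def2-TZVP is -9.2 kcal/mol, a gap of 0.7 kcal/mol, inside the margin; taken over unchanged, the value at B3LYP-D3(BJ)/def2-SVP would lie 3.5 kcal/mol from the one at ωB97M-V/def2-TZVP.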